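I start with what is drawn. One partner is propene, `C[CH:6]=[CH2:2]`. C6 carries a methyl group and C2 is the methylene end. The other partner is an allene, `C=[C:3]=[C:8](N)[CH2:7]N`. C3 is the central carbon of the cumulated unit, with a methylene end on one side and C8 on the other. C8 bears an amino group. Next to it sits C7, which bears a second amino group and the hydrogen H7.

Now the bonds. C6-C3 forms. C2-H7 forms. C7-H7 breaks. C8-C7 rises to a double bond, C8-C3 drops to a single bond, and C6-C2 drops to a single bond. The reacting atoms C2, C6, C3, C8, C7 and H7 make a ring of six atoms at the transition state. The product is `C=[C:3](/[C:8](N)=[CH:7]\N)[CH:6](C)[CH3:2]`, with an isopropyl group on C3.

What would one say from the structures alone? The forecaster reasoned that propene has nothing on it to help it take up a carbon and a hydrogen. It therefore expected a high barrier. The forecaster thought that the two amino groups and the conjugated product would bring the climb down somewhat. On the sequence, the forecaster argued that the amino-substituted allene should push electron density toward propene, so that the carbon-carbon bond would change before the hydrogen arrives on C2. The forecaster pictured C7 building up positive character, supported by its amino group, before H7 would leave (a mistake: C7 stays saturated until then, and such a charge would fall on C8). It reasoned that this should make the path a matter of two stages, carbon-carbon bonding and then hydrogen migration. The forecaster judged that the height of the climb and the energy released should put the transition state at a central position.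

Now I walk the path. I need conventions before any number: unless something else is named, an energy here is an electronic energy at B3LYP-D3(BJ)/def2-SVP in the gas phase, and a barrier is counted from the complex of the two partners. Also, charges are IAO charges and bond orders are Wiberg bond orders in the IAO basis.

I look at the start of the stretch, at where H7 sits and at the gap between C6 and C3: 2% into the stretch of the path in which the bonds change, the electronic energy at B3LYP-D3(BJ)/def2-SVP in the gas phase stands at 16.6 kcal/mol above the complex of the two partners; C2-H7 is 2.06 Å long (bond order 0.04), C6-C3 is 2.55 Å long (0.07), C7-H7 is 1.11 Å long (0.88).

Next I want the top of the profile. Where is H7 between its two carbons there, and where does the carbon-carbon contact stand? At the top, 45% into that stretch the energy stands at 29.8 kcal/mol; C2-H7 is 1.57 Å long (bond order 0.31), C6-C3 is 2.14 Å long (0.42), C7-H7 is 1.25 Å long (0.60).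

Where on the path does the saddle point lie? In the calculation, the transition state comes at 45% of the stretch of the path in which the bonds change. For the two bonds to the hydrogen, C7-H7 and C2-H7 are about equally far along at the transition state.

How high is the climb? For this path I get a barrier of 29.8 kcal/mol in electronic energy above the complex of the two partners at B3LYP-D3(BJ)/def2-SVP in the gas phase. A second level on the same geometries yields a barrier of 36.9 kcal/mol in electronic energy above the complex of the two partners at ωB97M-V/def2-TZVP//B3LYP-D3(BJ)/def2-SVP in the gas phase.

Now I settle accounts, one item at a time. On the height: the blind forecast of 33.0 kcal/mol for the barrier in electronic energy above the complex of the two partners at B3LYP-D3(BJ)/def2-SVP in the gas phase lies 3.2 kcal/mol over the calculated value. The blind forecast that C6-C3 would change before C2-H7 along the path has the numbers leaning for it: the bond orders at the transition state put C6-C3 ahead, though the lead is not wide enough on every measure for a firm call. As to where the saddle point lies, the forecast that the transition state would be central does not hold: judged by how far the bond changes have come, the transition state is early. Finally, for the way the changes are spread along the path, the forecast that the path would run in two stages does not hold: along the path the bonds change in one stage.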